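The groups on and next to the reacting atoms can be read directly off the drawing: `CC(=O)[C:9]#[N+:1][O-:7].N#C/[CH:5]=[CH:4]/C(F)(F)F>>CC(=O)[C:9]1=[N:1][O:7][C@H:4](C(F)(F)F)[C@H:5]1C#N`. The step drawn here, read from left to right, is a 1,3-dipolar cycloaddition of a nitrile oxide to an alkene. The nitrile oxide carries an acetyl group on C9, and C9 is triply bonded to N1. N1 bears the formal positive charge, and the terminal O7 bears the formal negative charge. The alkene is drawn trans, with a cyano group on C5 and a trifluoromethyl group on C4, and each of these two carbons bears one hydrogen. Two bonds form: the new bond C9-C5 joins the nitrile oxide carbon to the carbon with the cyano group, and the new bond O7-C4 joins the oxygen to the carbon with the trifluoromethyl group. C5-C4 drops to a single bond. C9-N1 is drawn triple in the nitrile oxide and double in the product, which carries no formal charges. The ring drawn in the product has five members, and C4 and C5 are its two stereocentres. One level serves throughout, B3LYP-D3(BJ)/def2-SVP, and the energies are electronic; no structure was relaxed in a solvent model: each such model acts on the gas-phase geometries as they are; the zero of every barrier is the separated molecules. For this step the calculation gives a barrier of 5.9 kcal/mol in the gas phase and of 6.5 kcal/mol in a conductor-like polarizable continuum model of toluene; that makes a shift of +0.6 kcal/mol. Among the steps counted for the class, 1,540 in all, eight of ten shifts lie from +0.5 kcal/mol to +1.5 kcal/mol, around a median of +0.9 kcal/mol; this step is one of the counted; it lies within that span. Turning to a further step of this class, add 0.9 kcal/mol to the value in the gas phase, and the result estimates that step's barrier in the conductor-like model of toluene, the margin being 0.6 kcal/mol (so far does the span reach from its median); the margin speaks of the shift alone and leaves open whether the continuum model is right; the margin of this class is larger than half of its median shift (0.6 kcal/mol against 0.9 kcal/mol): in eight of ten counted steps the barrier shifts the same way, by +0.5 kcal/mol at one end and +1.5 kcal/mol at the other. Taking this step as the case, 5.9 kcal/mol plus 0.9 kcal/mol is 6.8 kcal/mol; in the conductor-like model of toluene the calculation finds 6.5 kcal/mol, and that leaves 0.3 kcal/mol, inside the margin; had nothing been added, 0.6 kcal/mol would lie between the two.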